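Groups on the reacting atoms as drawn, for the step `C=C=[C:4]=[CH2:2].C[C:3](=O)[NH2:9]>>C=C=[C:4]([C:3](C)=O)[CH2:2][NH2:9]`: the methylene carbon C2 has two hydrogens and a double bond to C4, C4 has a further double bond to the next carbon of the chain, and the carbonyl carbon C3 has a methyl group, an oxygen and the amino nitrogen N9. Sorted by what happens to the bonds, this step stands with steps that start from two molecules, from a public data set, recomputed alike, in which likewise a carbon-carbon bond forms, a carbon-nitrogen bond forms, a carbon-nitrogen bond breaks and a carbon-carbon double bond becomes a single bond. The class takes in which changing bonds share an atom and leaves out all else in a structure; in size the members go up to 10 non-hydrogen atoms. One molecule is butatriene, a straight chain of four carbons linked by three double bonds, with C2 at one end and C4 next to it. C4 carries no hydrogen. The other molecule is acetamide, whose amino nitrogen N9 carries two hydrogens. Two bonds form and one breaks: C3-N9 breaks, C3-C4 forms between the carbonyl carbon and the chain, and N9-C2 forms at the chain end. C2-C4 drops to a single bond in the same step. At the saddle point the reacting atoms C2, C3, C4 and N9 form a ring of four atoms. In the product C3 is a ketone carbon, C4 bears that acetyl group and an aminomethyl group, and C2 bears the amino group. Counted from the separated molecules: electronic energies, gas phase, geometries from B3LYP-D3(BJ)/def2-SVP throughout. From B3LYP-D3(BJ)/def2-SVP to ωB97M-V/def2-TZVP this step's barrier goes from 48.6 kcal/mol to 51.7 kcal/mol: by +3.1 kcal/mol. For that change the class's median is +3.7 kcal/mol over 217 steps computed alike; eight of ten lie between +2.1 kcal/mol and +5.5 kcal/mol; this step lies inside that span. What carries over to a next step computed alike is the barrier at B3LYP-D3(BJ)/def2-SVP plus the class's median, with an allowance of 1.8 kcal/mol, as an estimate of the barrier at ωB97M-V/def2-TZVP: of the steps counted, eight of ten or more bear that out. On this step itself the barrier at B3LYP-D3(BJ)/def2-SVP lies 3.1 kcal/mol from the one at ωB97M-V/def2-TZVP; the median added brings it to 52.3 kcal/mol, 0.6 kcal/mol away: within the allowance. This step is itself among the 217 steps counted.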